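What happens, bond by bond, when the two molecules in `Fc1cccc(C[C:2]#[CH:1])c1.C[B:6](Cl)[Cl:8]>>C[B:6](Cl)/[CH:1]=[C:2](/Cc1cccc(F)c1)[Cl:8]` meet?

Let us take the frontier orbital energies of the two molecules to begin with, and give each molecule its name. Partner A is `[CH:1]#[C:2]Cc1cccc(F)c1`, which bears C1 and C2, and partner B is `C[B:6](Cl)[Cl:8]`, which bears B6 and Cl8. On one side stand the HOMO of partner A at -6.8 eV at B3LYP-D3(BJ)/def2-SVP and the LUMO of partner A at -0.7 eV at B3LYP-D3(BJ)/def2-SVP. On the other side stand the HOMO of partner B at -8.4 eV at B3LYP-D3(BJ)/def2-SVP and the LUMO of partner B at -1.1 eV at B3LYP-D3(BJ)/def2-SVP. Which pairing of a filled orbital with an empty one brings the two levels closer? The gap from the HOMO of partner A to the LUMO of partner B at B3LYP-D3(BJ)/def2-SVP, 5.7 eV, is smaller than the gap from the HOMO of partner B to the LUMO of partner A at B3LYP-D3(BJ)/def2-SVP, 7.8 eV.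

Now read the drawing, atom by atom. The step drawn here, read from left to right, is a haloboration of an alkyne, boron and the halogen adding to one side over four centres. C1 is the end carbon of the triple bond and keeps its hydrogen. C2 carries the methylene group that leads to the fluorine-bearing ring. B6 holds a methyl group and two chlorines, and Cl8 is the chlorine that moves. Two bonds form, C1-B6 and C2-Cl8, and one breaks, B6-Cl8. The link between C1 and C2 is drawn triple on the left and double on the right, while the methyl group and the other chlorine stay on boron.

How long are these three bonds at the saddle point? The optimised structure has C1-B6 at 1.67 Å and C2-Cl8 at 2.48 Å and B6-Cl8 at 1.98 Å at the transition state. For comparison, the ends of the path have a B6-Cl8 distance of 1.77 Å at the reactant end of the path, a C1-B6 distance of 1.55 Å at the product end of the path and a C2-Cl8 distance of 1.75 Å.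

To go on from lengths to electrons, one convention is needed: bond orders are Wiberg bond orders in the IAO basis and charges are IAO charges, at B3LYP-D3(BJ)/def2-SVP. How far has each bond come? C1-B6 stands at 66% of its change in bond order at the transition state. C2-Cl8 stands at 22% of its change in bond order, and B6-Cl8 stands at 37% of its change in bond order. Of the new link to boron, we can say this: C1-B6 is further along than C2-Cl8 at the transition state, and at the transition state, C1-B6 is further along than B6-Cl8. For the structure as a whole, on average the three forming and breaking bonds stand at 42% of their change in bond order at the transition state, and the saddle point is central.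

Which partner has given electrons by this point? Partner A has given up 0.35 e of charge at the transition state, and partner B has taken up 0.35 e of charge at the transition state. Where does that show on the atoms? Cl8 carries a charge of -0.07 e on Cl8 at the reactant end of the path, then a charge of -0.22 e on Cl8 at the transition state. C2 carries a charge of -0.01 e on C2 at the reactant end of the path, then a charge of 0.22 e on C2 at the transition state.

And what moves as the structure crosses the saddle? The mode has a single imaginary frequency of 275i cm-1, and C2-Cl8 makes up 75% of the stretching of the three forming and breaking bonds in the imaginary mode.

How high is the climb? For the energies, unless something else is named, barriers are counted from the complex of the two partners and given in enthalpy, in the gas phase, at ωB97M-V/def2-TZVP//B3LYP-D3(BJ)/def2-SVP. The calculation gives a barrier that comes to 17.2 kcal/mol in enthalpy above the complex of the two partners at ωB97M-V/def2-TZVP//B3LYP-D3(BJ)/def2-SVP in the gas phase. And where does the step end? The path closes with a reaction energy of -11.8 kcal/mol in enthalpy between the minima at the two ends of the path at ωB97M-V/def2-TZVP//B3LYP-D3(BJ)/def2-SVP in the gas phase.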